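The ring of atoms in which the bonds change at the saddle point belongs to this reaction: `CS[C:1]([O:3][CH2:4][CH2:9]C)=[S:6]>>C[CH:9]=[CH2:4].CS[C:1](=[O:3])[SH:6]`. The step drawn here, read from left to right, is a Chugaev elimination. That ring has six atoms, H9, S6, C1, O3, C4 and C9 in that sequence, with C9 joined back to H9.

The reactant, `C[CH2:9][CH2:4][O:3][C:1](=[S:6])SC`, is one open-chain molecule. Its centre is C1, a carbon with three neighbours: S6, bound by a double bond and carrying nothing further; O3, bound by a single bond; and the sulfur of a methylthio group, which stands outside the ring of reacting atoms. O3 links C1 to a propyl chain. C4 is the methylene carbon of that chain next to O3, with two hydrogens of its own. C9 is the middle carbon of the chain, and it bears H9, one further hydrogen and the terminal methyl group.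

Two molecules stand on the right of the arrow. The three carbons of the chain make up propene, `C=CC`, and the remaining atoms of the reacting ring stay with the methylthio group in `CSC(=O)S`.

Six bonds change. H9-C9 breaks and H9-S6 forms, which gives S6 a hydrogen. C4-O3 breaks, and this parts the propyl chain from the oxygen. C9-C4 rises to a double bond, the new alkene unit, with C4 bearing its two hydrogens and C9 its remaining hydrogen and the methyl group. O3-C1 rises to a double bond, and C1-S6 drops to a single bond, so that C1 bears a carbonyl oxygen, the new thiol sulfur and the methylthio group.

B3LYP-D3(BJ)/def2-SVP for energies, geometries and harmonic frequencies alike, an ideal gas at 298.15 K and 1 atm; in this class one molecule passes through the saddle point, and barriers count from the reactant at its lowest located minimum. From electronic to Gibbs free energy a barrier adds three changes: zero-point energy, thermal enthalpy, and entropy times minus the temperature. This reaction's barrier: 39.6 kcal/mol in electronic energy, 33.9 kcal/mol in free energy; the correction is -5.7 kcal/mol. One molecule keeps its translation and nearly all its rotation: the entropy term alone comes to -1.2 kcal/mol. Over 109 counted reactions of the class: a median of -4.8 kcal/mol, -5.9 kcal/mol to -3.2 kcal/mol for four in five; here it lies inside that range. For a further reaction of the class: its electronic barrier less 4.8 kcal/mol, margin 1.6 kcal/mol: enough in at least four of five counted reactions. Here: 39.6 kcal/mol less 4.8 kcal/mol leaves 34.8 kcal/mol, against 33.9 kcal/mol computed: 0.9 kcal/mol apart, inside the margin.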